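The question: how high is the barrier of the step `COC(OC)[C@H](C)[c:4]1[n:8][s:1][c:7](=O)[o:2]1>>COC(OC)[C@H](C)[C:4]#[N+:8][S-:1].O=[C:7]=[O:2]`, and what does its transition state look like?

The forecaster could see the structures, the bonds that change, the level, the medium and what was asked; it could see no number of the calculation. The step drawn here, read from left to right, is a loss of carbon dioxide from a 1,3,4-oxathiazol-2-one to a nitrile sulfide. The ring on the left has five atoms, joined in the sequence C4, N8, S1, C7, O2 and back to C4. C7 carries a carbonyl oxygen, and C4 carries the side chain with its two methoxy groups. Two ring bonds break, C4-O2 and S1-C7. On the right, C4-N8 is drawn as a triple bond, N8 bears a formal positive charge and S1 a formal negative one. C7 and O2 leave as part of carbon dioxide.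

The forecaster reasoned that the pull of the step would come from the very stable carbon dioxide. It thought the cost would lie in generating a high-energy nitrile sulfide. It judged that this balance would give a step close to thermoneutral or mildly endothermic, and it guessed a height for the barrier from that balance. The forecaster reasoned that S1-C7 was the weaker and longer ring bond, and that sulfur would tolerate the negative charge of the product. It expected this bond to be well advanced at the transition state. The forecaster reasoned that C4-O2 was the shorter and stronger bond, and that O2 would have to shift from ring oxygen to an oxygen of carbon dioxide. It expected this bond to lag and to be only modestly stretched. The forecaster concluded that one bond largely broken, one partly stretched and near-balanced energetics would put the transition state midway along the path.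

Now the height of the step. Unless something else is named, an energy here is an electronic energy at ωB97M-V/def2-TZVP on geometries from B3LYP-D3(BJ)/def2-SVP in the gas phase, and a barrier is counted from the reactant at its lowest located minimum. How far does a continuum solvent move the climb? Going from the gas phase to the SMD (solvation model based on density) continuum model of acetonitrile at B3LYP-D3(BJ)/def2-SVP, in electronic energy, lowers the barrier, counted from the reactant at its lowest located minimum, by 1.1 kcal/mol. Going from the gas phase to the SMD (solvation model based on density) continuum model of toluene at B3LYP-D3(BJ)/def2-SVP, in electronic energy, moves the barrier, counted from the reactant at its lowest located minimum, by 0.7 kcal/mol, which counts as about the same. The next question is the choice of functional. With the saddle point and the minima on both sides kept as optimised at B3LYP-D3(BJ)/def2-SVP, the barrier in electronic energy above the reactant at its lowest located minimum in the gas phase comes to 31.0 kcal/mol at B3LYP-D3(BJ)/def2-SVP, 36.4 kcal/mol at M06-2X/def2-TZVP, 34.3 kcal/mol at ωB97X-D/6-311+G(d,p), 36.8 kcal/mol at ωB97X-D/def2-SVP and 37.4 kcal/mol at ωB97M-V/def2-TZVP. The blind forecast of 32.0 kcal/mol for the barrier in electronic energy above the reactant at its lowest located minimum at ωB97M-V/def2-TZVP//B3LYP-D3(BJ)/def2-SVP in the gas phase came out 5.4 kcal/mol too low.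

Next comes the saddle point itself, which has a single imaginary frequency of 385i cm-1. The path runs in one stage. How far has each ring bond stretched there? The carbon-oxygen ring bond at C4 has C4-O2 at 1.37 Å at the reactant end of the path, then C4-O2 at 2.06 Å at the transition state. The forecast of 1.90 Å for C4-O2 came out 0.16 Å too short. The sulfur-carbon ring bond has S1-C7 at 1.79 Å at the reactant end of the path, then S1-C7 at 2.17 Å at the transition state. The forecast of 2.45 Å for S1-C7 came out 0.28 Å too long.

The remaining question is where the saddle point stands along the path. For the progress of the bonds, the bond orders are of Wiberg's kind, in the IAO basis and the charges are IAO charges, at B3LYP-D3(BJ)/def2-SVP. The two ring bonds that break show a C4-O2 bond order of 0.25 at the transition state and an S1-C7 bond order of 0.55. The other two bonds on the list show a C4-N8 bond order of 2.30 and a C7-O2 bond order of 1.53. C4-O2 makes up 63% of the stretching of the two breaking bonds in the imaginary mode, and S1-C7 makes up 37% of the stretching of the two breaking bonds in the imaginary mode. C4-O2 has made 75% of its change in bond order at the transition state, and S1-C7 has made 48% of its change in bond order. The forecast that C4-O2 would lag behind S1-C7 does not hold: C4-O2 leads. The two breaking bonds have made 62% of their change in bond order on average. The blind forecast that the transition state would be central does not hold: the saddle point is late.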